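As drawn, the diene `[CH2:2]=[CH:3][C:7](=[CH2:1])C` carries a methyl group on the inner carbon C7, next to the methylene end C1; its other methylene end, C2, is joined to the unsubstituted C3. In the partner `[CH2:9]=[C:5](Cl)C(=O)OC`, C5 bears both a chlorine atom and the methyl ester group, while C9 is a plain methylene end. Two new bonds, C2-C9 and C1-C5, close the six-membered ring of `COC(=O)[C@:5]1(Cl)[CH2:9][CH2:2][CH:3]=[C:7](C)[CH2:1]1`. In the product C5 is a quaternary carbon. The reacting atoms form a ring of six at the transition state, which is of the endo shape, with the ester carbonyl group s-cis to the C5-C9 double bond.

The forecaster reasoned that the chlorine and the ester group on C5 make the alkene a moderately activated partner for a simple diene, so that the barrier should stay moderate. It reasoned that turning two pi bonds into two sigma bonds within a new ring should release a good deal of energy. The forecaster thought that this release would be tempered slightly by the two groups gathered on the quaternary carbon.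

A convention is needed at this point: what follows is electronic energy at ωB97M-V/def2-TZVP on geometries from B3LYP-D3(BJ)/def2-SVP in the gas phase wherever nothing else is named, with each barrier counted from the separated molecules. For the saddle point the calculation gives a barrier of 16.9 kcal/mol in electronic energy above the separated molecules at ωB97M-V/def2-TZVP//B3LYP-D3(BJ)/def2-SVP in the gas phase. On the height of this climb, the blind forecast of 18.0 kcal/mol for the barrier in electronic energy above the separated molecules at ωB97M-V/def2-TZVP//B3LYP-D3(BJ)/def2-SVP in the gas phase lies 1.1 kcal/mol over the calculated value and counts as a hit. The product side comes out with a reaction energy of -50.2 kcal/mol in electronic energy between the separate, relaxed molecules of the two sides at ωB97M-V/def2-TZVP//B3LYP-D3(BJ)/def2-SVP in the gas phase. The blind forecast of -40.0 kcal/mol for the reaction energy in electronic energy between the separate, relaxed molecules of the two sides at ωB97M-V/def2-TZVP//B3LYP-D3(BJ)/def2-SVP in the gas phase lies 10.2 kcal/mol over the calculated value.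

The same saddle point can be quoted in other kinds of energy. With the vibrational ground state included, going from electronic energy to electronic energy with zero-point energy at B3LYP-D3(BJ)/def2-SVP in the gas phase raises the barrier, counted from the separated molecules, by 1.5 kcal/mol. For the thermal step beyond that, going from electronic energy to enthalpy at B3LYP-D3(BJ)/def2-SVP in the gas phase moves the barrier, counted from the separated molecules, by 0.9 kcal/mol, which counts as about the same. The free energy is a different matter: going from electronic energy to free energy (harmonic, 1 atm) at B3LYP-D3(BJ)/def2-SVP in the gas phase raises the barrier, counted from the separated molecules, by 14.7 kcal/mol. With the low modes treated after Grimme, the computed value is a barrier of 32.1 kcal/mol in free energy (low modes after Grimme, 1 atm) above the separated molecules at ωB97M-V/def2-TZVP//B3LYP-D3(BJ)/def2-SVP in the gas phase. The standard state of a free energy for dissolved species is a fixed reference concentration of every species, in place of the fixed reference pressure used for a gas. Quoted for that state, the result is a barrier of 30.2 kcal/mol in free energy (low modes after Grimme, 1 M) above the separated molecules at ωB97M-V/def2-TZVP//B3LYP-D3(BJ)/def2-SVP in the gas phase.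

There remains the starting point of the count. The two partners form a complex ahead of the saddle point, and from there the optimised structures yield a barrier of 19.9 kcal/mol in electronic energy above the complex of the two partners at ωB97M-V/def2-TZVP//B3LYP-D3(BJ)/def2-SVP in the gas phase. In free energy from this zero one finds a barrier of 22.4 kcal/mol in free energy (low modes after Grimme, 1 atm) above the complex of the two partners at ωB97M-V/def2-TZVP//B3LYP-D3(BJ)/def2-SVP in the gas phase.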